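`C[Si](C)(C)[N:8]=[N+:1]=[N-:7].C[C:4]1=[CH:9]C1`

Two bonds have to be made here, N8-C9 and N7-C4, and none is broken outright. The partners are the silyl azide `C[Si](C)(C)[N:8]=[N+:1]=[N-:7]` and the methylcyclopropene `C[C:4]1=[CH:9]C1`. N8 is the azide nitrogen that carries the trimethylsilyl group, N1 is the central nitrogen, and N7 is the terminal one. In the three-membered carbon ring, C4 bears the methyl group and C9 bears a hydrogen; the two are joined by the double bond. The product `C[Si](C)(C)[N:8]1[N:1]=[N:7][C@@:4]2(C)C[C@@H:9]12` has a new five-membered ring of three nitrogens and two carbons, which shares the C9-C4 edge with the old three-membered ring. Reading the drawings, C9-C4 drops to a single bond, and N8-N1 drops to a single bond as well. The silicon stays on N8 throughout, and the methyl group stays on C4.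

The reacting atoms N8, N1, N7, C4 and C9 form a ring of five atoms at the transition state. That leaves several questions open. How high is the barrier? Where along the path does the transition state lie? Do the two new bonds change together or one after the other, given that one carbon end carries a methyl group and one nitrogen end carries silicon?

Two conventions are needed to follow the path. On the energies, what follows is electronic energy at B3LYP-D3(BJ)/def2-SVP in the gas phase wherever nothing else is named, with each barrier counted from the complex of the two partners. On the bonds, by bond order is meant the Wiberg bond order in the IAO basis.

Start at the reactant end and look at the two gaps between nitrogen and carbon, since these are the contacts that turn into bonds. In the calculation, 1% into the stretch of the path in which the bonds change, the electronic energy at B3LYP-D3(BJ)/def2-SVP in the gas phase stands at 10.0 kcal/mol above the complex of the two partners; N8-C9 is 2.49 Å long (bond order 0.06), N7-C4 is 2.58 Å long (0.05).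

The next thing to look for is the top of the profile. The computed path shows that the transition state lies at 34% of the stretch of the path in which the bonds change. What the climb costs comes out as a barrier of 18.2 kcal/mol in electronic energy above the complex of the two partners at B3LYP-D3(BJ)/def2-SVP in the gas phase. A single-point energy on the same geometry gives a barrier of 21.7 kcal/mol in electronic energy above the complex of the two partners at ωB97M-V/def2-TZVP//B3LYP-D3(BJ)/def2-SVP in the gas phase.

Now the question of the methyl end against the hydrogen end, and the silyl end against the free end. At the top, N8-C9 and N7-C4 are about equally far along at the transition state. Over the whole course, along the path N8-C9 and N7-C4 change together.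

What remains is the product end. The things to check there are the same two nitrogen-carbon distances, now inside the bicyclic framework, and where the energy stands relative to the starting complex. According to the optimised path, 99% into the stretch of the path in which the bonds change, the electronic energy at B3LYP-D3(BJ)/def2-SVP in the gas phase stands at 30.9 kcal/mol below the complex of the two partners; N8-C9 is 1.52 Å long (bond order 0.97), N7-C4 is 1.53 Å long (0.96).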